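The ring of atoms in which the bonds change holds five atoms at the transition state of `[CH2:6]=[S+:9][O-:2].C[C:3](C)=[CH:7]C(=O)C(F)(F)F>>C[C:3]1(C)[CH2:6][S:9][O:2][C@H:7]1C(=O)C(F)(F)F`: C6, S9 and O2 of one partner, C3 and C7 of the other. The partner `[CH2:6]=[S+:9][O-:2]` is drawn as a chain of three heavy atoms. Its methylene end, C6, is doubly bonded to S9, which bears a formal positive charge, and O2, singly bonded to S9, bears a formal negative charge. The partner `C[C:3](C)=[CH:7]C(=O)C(F)(F)F` has a carbon-carbon double bond between C3 and C7. C3 carries two methyl groups; C7 carries one hydrogen and a carbonyl group, and the carbon of that carbonyl group carries the trifluoromethyl group.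

Which atoms join? C6 and O2 stand at the two ends of the chain, with S9 between them, so each end has one carbon of the double bond to reach. As drawn, C6 goes to C3, the carbon with the two methyl groups, and O2 goes to C7, the carbon with the carbonyl group. Two bonds form, C6-C3 and O2-C7. C6-S9 drops to a single bond. C3-C7 drops to a single bond as well. S9-O2 is drawn as a single bond on both sides of the arrow, and in the product neither S9 nor O2 bears a formal charge.

The product `C[C:3]1(C)[CH2:6][S:9][O:2][C@H:7]1C(=O)C(F)(F)F` is drawn with a five-membered ring, running from C3 through C6, S9, O2 and C7 and back to C3. C6 is now a methylene group between C3 and S9, and C7 is drawn with a defined configuration. The saddle point of this step is exo, with the carbonyl group on C7 turned s-cis to the reacting C3-C7 double bond.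

Each number in a solvent rests on single points at the gas-phase geometries, in electronic energy at B3LYP-D3(BJ)/def2-SVP, and is set against the gas phase; the barrier is counted from the complex of the two partners; up to 0.5 kcal/mol counts as about the same. The calculation gives this step a barrier of 18.5 kcal/mol in the gas phase. Acetonitrile raises the barrier by 0.1 kcal/mol in the conductor-like model and lowers it by 0.7 kcal/mol in SMD: the first counts as about the same as in the gas phase. Toluene raises the barrier by 0.1 kcal/mol in the conductor-like model and lowers it by 0.5 kcal/mol in SMD: both count as about the same as in the gas phase. Between the two solvents in the conductor-like model the barrier differs by 0.0 kcal/mol, which counts as about the same. The charges are IAO charges. The labelled atoms are C6, S9 and O2 of the three-atom chain and C3 and C7 of the carbon-carbon double bond, and at them C6-C3 forms, O2-C7 forms, C6-S9 drops to a single bond and C3-C7 drops to a single bond. At the transition state the labelled atoms bear 0.50 e less charge, signs aside, than at the reactant end of the path. Take 100 steps computed alike whose labelled atoms bear over 0.10 e less charge, signs aside, at the transition state: acetonitrile in the conductor-like model lowers the barrier in 30 of them, leaves it about the same in 35 and raises it in 35; this step is among the 35 with about the same barrier; in SMD acetonitrile lowers this step's barrier. On the same geometries the more reliable ωB97M-V/def2-TZVP gives this step a gas-phase barrier of 27.1 kcal/mol.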